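When `CC(=O)C=[N+]=[N-]` meets `CC#Cc1ccoc1`, which two ways can the molecules join, and how high is the barrier on each way?

Let us start with the drawings and see what sits where. In `CC(=O)[CH:2]=[N+:5]=[N-:7]`, the carbon C2 carries one hydrogen and an acetyl group. It is bonded to N5, and N5 is bonded to the end nitrogen N7. In `C[C:9]#[C:3]c1ccoc1`, the triple bond joins two carbons with different neighbours: C9 bears a methyl group, and C3 bears a furan ring.

C2 and N7 are the two ends that must find new partners, and each alkyne carbon can take either end. That gives the fork. On path 2, C2-C3 forms and N7-C9 forms, which leads to `CC(=O)[C@@H:2]1[N:5]=[N:7][C:9](C)=[C:3]1c1ccoc1`. There the furan ring sits on the ring carbon bonded to C2, and the methyl group sits on the ring carbon bonded to N7. On path 1, C2-C9 forms and N7-C3 forms, which leads to `CC(=O)[C@@H:2]1[N:5]=[N:7][C:3](c2ccoc2)=[C:9]1C`. There the two groups have traded places: the methyl group is on the carbon bonded to C2, and the furan ring is on the carbon bonded to N7. Each product is a ring of five atoms that holds C2, N5, N7 and the two former alkyne carbons, and the acetyl group stays on C2 in both. On both paths, C2-N5 drops to a single bond, and C3-C9 goes from a triple bond to a double bond in the ring.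

What might one foresee from the drawings alone? The forecaster reasoned that the acetyl group would leave the diazo unit short of electrons. It expected the empty orbital of that unit to have its largest lobe on C2, which is probably mistaken, since in a diazo ketone that orbital lies more on the nitrogens. The forecaster argued that conjugation with the furan ring would put the larger lobe of the filled alkyne orbital on C9. Large lobe would then meet large lobe in C2-C9, with N7 closing onto C3. The forecaster also thought that path 2 would bring the acetyl group and the furan ring into the same region of the forming ring. Both arguments should point the same way. The forecaster expected that path 1 would have the clearly lower barrier.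

The setting, unless another is named: electronic energy, ωB97M-V/def2-TZVP//B3LYP-D3(BJ)/def2-SVP, the gas phase, with a barrier measured from the separated molecules. The barriers: the blind forecast that path 1 would have the lower barrier does not hold: the barrier in electronic energy above the separated molecules at ωB97M-V/def2-TZVP//B3LYP-D3(BJ)/def2-SVP in the gas phase on path 2, 21.4 kcal/mol, and that on path 1, 20.5 kcal/mol, are about the same. Put as one gap, the barrier in electronic energy above the separated molecules at ωB97M-V/def2-TZVP//B3LYP-D3(BJ)/def2-SVP in the gas phase of path 1 and that of path 2 lie 0.9 kcal/mol apart, which counts as about the same. Path 1 and path 2 lie too close to name a winner.

Now let us look inside the transition states. In each, the reacting atoms form a ring of five atoms, and the acetyl group is s-trans, with its oxygen on the side of its bond to C2 away from the double bond C2-N5. A note on terms comes in here: bond orders are Wiberg bond orders in the IAO basis and charges are IAO charges, at B3LYP-D3(BJ)/def2-SVP. How far has the reaction come at these points? The transition state is early in both paths. On path 2 we can ask about the two new bonds directly, and N7-C9 and C2-C3 are about equally far along at the transition state of path 2. Set beside each other, the two paths are about the same in the mean share of their change in bond order that the two forming bonds have made, the charge on C2, the charge on N7 and the synchronicity, all at the transition state.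

Where can we see a difference? Look at the two alkyne carbons. On path 2, where C2 meets C3, the transition state shows a charge of -0.07 e on C3 at the transition state of path 2 and a charge of -0.04 e on C9. On path 1, where C2 meets C9, the transition state shows a charge of -0.09 e on C3 at the transition state of path 1 and a charge of -0.05 e on C9.

What about the two ring products, which differ in where the methyl group and the furan ring stand? The reaction energy in electronic energy between the separate, relaxed molecules of the two sides at ωB97M-V/def2-TZVP//B3LYP-D3(BJ)/def2-SVP in the gas phase on path 2, -50.2 kcal/mol, and that on path 1, -49.3 kcal/mol, are about the same. Finally, the barrier in electronic energy above the separated molecules at B3LYP-D3(BJ)/def2-SVP in the gas phase on path 2, 17.2 kcal/mol, and that on path 1, 16.3 kcal/mol, are about the same.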